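On seeing `Cl[C:7]#[N+:3][N-:1]c1ccccc1.FC(F)C[C:9]#[CH:8]>>FC(F)C[c:9]1[c:7](Cl)[n:3][n:1](-c2ccccc2)[cH:8]1`, the forecaster pictured a five-membered ring closing across the triple bond. As drawn, from left to right, this step is a 1,3-dipolar cycloaddition of a nitrile imine to an alkyne. Partner A is `Cl[C:7]#[N+:3][N-:1]c1ccccc1`, which bears N1, N3 and C7, and partner B is `[CH:8]#[C:9]CC(F)F`, which bears C8 and C9.

The drawing shows where everything stands. C7 carries the chlorine, N1 carries the phenyl ring, and N3 stands between them. C8 is the terminal carbon of the triple bond, and C9 carries the difluoroethyl group. The two bonds that form are C7-C9 and N1-C8. The product ring holds C7, N3, N1, C8 and C9, with the chlorine still on C7, the phenyl ring still on N1 and the difluoroethyl group still on C9.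

The forecaster reasoned that the chlorine would make C7 the electrophilic end of partner A and would lower its frontier orbitals. It reasoned that the phenyl ring would draw charge away from N1. The forecaster judged that the difluoroethyl group would leave partner B mildly electron-poor. The forecaster inferred that neither pairing of frontier orbitals would be strongly favoured, with an electron-poor partner A meeting an electron-poor partner B. The forecaster thought that joining C7 to the substituted C9 and N1 to the terminal C8 would be the less natural orientation for a terminal alkyne. It reasoned that contact between the chlorine and the difluoroethyl branch would add to the cost. The forecaster concluded that these points would push the barrier up.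

The geometry was argued from the same picture. The forecaster expected C7-C9 to be the shorter of the two new bonds at the transition state, since the chlorine-bearing carbon should be where the accepting character concentrates. It reasoned that N1-C8 would be the longer one, because N1 would be the poorer acceptor and the phenyl ring would pull density away. The forecaster judged that both distances would sit about midway between van der Waals contact and the final ring bonds. It assumed that the alkyne would be only partly bent, so the transition state should be central.

That is where reasoning from the drawing stops, and the calculation comes next. The setting, unless another is named: free energy (low modes after Grimme, 1 M), M06-2X/def2-TZVP//B3LYP-D3(BJ)/def2-SVP, the gas phase, with a barrier measured from the complex of the two partners. The path runs over a saddle point with a single imaginary frequency of 240i cm-1, and along the path the bonds change in one stage.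

How high is the climb to that saddle point? On the geometries optimised at B3LYP-D3(BJ)/def2-SVP, the saddle point's and those of the minima on both sides, the barrier in free energy (low modes after Grimme, 1 M) above the complex of the two partners in the gas phase comes to 9.4 kcal/mol at B3LYP-D3(BJ)/def2-SVP, 8.4 kcal/mol at B3LYP-D3(BJ)/6-31G(d), 8.7 kcal/mol at PBE0-D3(BJ)/def2-SVP, 11.6 kcal/mol at ωB97M-V/def2-TZVP and 12.5 kcal/mol at M06-2X/def2-TZVP. The blind forecast of 20.0 kcal/mol for the barrier in free energy (low modes after Grimme, 1 M) above the complex of the two partners at M06-2X/def2-TZVP//B3LYP-D3(BJ)/def2-SVP in the gas phase was 7.5 kcal/mol too high.

Beyond the saddle point lies the finished ring, and the whole step comes with a reaction energy of -102.0 kcal/mol in free energy (low modes after Grimme, 1 M) between the minima at the two ends of the path at M06-2X/def2-TZVP//B3LYP-D3(BJ)/def2-SVP in the gas phase.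

What goes into the climb? Part of the answer lies in reshaping the two molecules, and here the electronic distortion energy of partner B at B3LYP-D3(BJ)/def2-SVP in the gas phase, 3.8 kcal/mol, is smaller than that of partner A, 7.4 kcal/mol. Next comes an electronic interaction energy of -9.9 kcal/mol between the two distorted partners at the transition state at B3LYP-D3(BJ)/def2-SVP in the gas phase. As for the frontier orbitals, the gap from the HOMO of partner B to the LUMO of partner A at B3LYP-D3(BJ)/def2-SVP, 5.4 eV, is smaller than the gap from the HOMO of partner A to the LUMO of partner B at B3LYP-D3(BJ)/def2-SVP, 6.8 eV. At this level, the gaps favour one pairing more than the forecaster expected.

Now the geometry of the saddle point, one new bond at a time. The optimised structure has C7-C9 measuring 2.37 Å at the transition state. The forecast of 2.20 Å for C7-C9 was 0.17 Å too short. The second new bond appears with N1-C8 measuring 2.49 Å. The forecast of 2.35 Å for N1-C8 was 0.14 Å too short, which counts as a hit. For comparison, the finished ring has C7-C9 measuring 1.42 Å at the product end of the path and N1-C8 measuring 1.37 Å.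

Lengths alone leave open how far the bonding has come, so the bond orders are the next thing to read. Bond orders are Wiberg bond orders in the IAO basis and charges are IAO charges, at B3LYP-D3(BJ)/def2-SVP. The two new bonds stand at a bond order of 0.19 for C7-C9 at the transition state and a bond order of 0.15 for N1-C8. Inside the old partners, the saddle point has a bond order of 1.44 for N3-N1, a bond order of 1.99 for C7-N3 and a bond order of 2.67 for C9-C8.

How far along is that on the way to the ring? C7-C9 has made 15% of its change in bond order, and N1-C8 has made 12% of its change in bond order. On average the two forming bonds stand at 14% of their change in bond order. The pair has a synchronicity of 0.90 at the transition state. The blind forecast that the transition state would be central does not hold: the transition state is early.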